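Start with the groups around the reacting atoms in `C=[C:4]([N:5]=[C:1](N)N)[N:8](C)N`. C4 carries a terminal methylene group through a double bond, and it holds two nitrogens: N5 and N8. N5 is doubly bonded to C1, and C1 bears two amino groups. N8 carries a methyl group and an amino group of its own. In the product `C=[C:4]=[N:5][C:1](N)(N)[N:8](C)N` the nitrogen N8, with both of its groups, sits on C1. C1 then holds four nitrogens through single bonds, and C4 stands between two double bonds, one to the methylene carbon and one to N5.

So the bookkeeping is short. N8-C1 forms and N8-C4 breaks. C1-N5 drops to a single bond and C4-N5 rises to a double bond. At the saddle point the reacting atoms C1, N5, C4 and N8 form a ring of four atoms. The saddle point and the minima on both sides of it were optimised at B3LYP-D3(BJ)/def2-SVP; the other levels are single points on those structures.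

How high is the climb for this shift of N8? And how does the number differ when other levels are applied to the same structures? On conventions, what follows is electronic energy at B3LYP-D3(BJ)/def2-SVP in the gas phase wherever nothing else is named, with each barrier counted from the minimum at the reactant end of the path.

The dispersion term comes as a separate item: at B3LYP-D3(BJ)/def2-SVP, in electronic energy, the D3(BJ) dispersion term lowers the barrier, counted from the minimum at the reactant end of the path, by 1.9 kcal/mol. Next, going to a different level, in electronic energy in the gas phase, the change from B3LYP-D3(BJ)/def2-SVP to M06-2X/def2-TZVP//B3LYP-D3(BJ)/def2-SVP lowers the barrier, counted from the minimum at the reactant end of the path, by 1.6 kcal/mol. For the remaining level, in electronic energy in the gas phase, the change from B3LYP-D3(BJ)/def2-SVP to ωB97M-V/def2-TZVP//B3LYP-D3(BJ)/def2-SVP lowers the barrier, counted from the minimum at the reactant end of the path, by 3.4 kcal/mol.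

Now the barriers themselves, in the same order of levels: with the saddle point and the minima on both sides kept as optimised at B3LYP-D3(BJ)/def2-SVP, the barrier in electronic energy above the minimum at the reactant end of the path in the gas phase comes to 57.4 kcal/mol at B3LYP-D3(BJ)/def2-SVP, 59.3 kcal/mol at B3LYP/def2-SVP, 55.7 kcal/mol at M06-2X/def2-TZVP and 54.0 kcal/mol at ωB97M-V/def2-TZVP.

What does the step cost between its two ends? The geometry's own level yields a reaction energy in electronic energy between the minima at the two ends of the path at B3LYP-D3(BJ)/def2-SVP in the gas phase that comes to 29.3 kcal/mol. With the dispersion term left out, the result is a reaction energy in electronic energy between the minima at the two ends of the path at B3LYP/def2-SVP//B3LYP-D3(BJ)/def2-SVP in the gas phase that comes to 29.6 kcal/mol. The next level has a reaction energy in electronic energy between the minima at the two ends of the path at M06-2X/def2-TZVP//B3LYP-D3(BJ)/def2-SVP in the gas phase that comes to 24.5 kcal/mol. The final single points give a reaction energy in electronic energy between the minima at the two ends of the path at ωB97M-V/def2-TZVP//B3LYP-D3(BJ)/def2-SVP in the gas phase that comes to 24.4 kcal/mol.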